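Let us start with what hangs on the reacting atoms. On the left we draw `[CH:2]#[N+:7][CH2-:9]`, where C2 carries one hydrogen and is triply bonded to N7, and C9 is a methylene end with the formal negative charge. Beside it stands `CC(C)O[C:1]1=[CH:6]CCC1`, where C1 carries the isopropoxy group and is double bonded to C6, which carries one hydrogen. On the right we draw `CC(C)O[C@@:1]12CCC[C@@H:6]1[CH:2]=[N:7][CH2:9]2`. Two bonds form, C2-C6 and C9-C1, and C6-C1 drops to a single bond while C2-N7 drops to a double bond.

As drawn, from left to right, this step is a 1,3-dipolar cycloaddition of a nitrile ylide to an alkene.

What would we expect from these structures alone? The forecaster reasoned that the high-lying occupied orbital of the nitrile ylide should pair poorly with an electron-rich enol ether. The forecaster thought that the new quaternary centre at C1 should add cost at the forming C9-C1 bond. It reasoned that a small and very reactive dipole should keep even a mismatched addition accessible. The forecaster reasoned that two new carbon-carbon sigma bonds for two pi bonds should make the step strongly downhill. It expected the lost enol ether conjugation and the fused product to take back part of that gain.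

So how high is the climb? Before we count anything, we fix the convention: here the level is ωB97M-V/def2-TZVP//B3LYP-D3(BJ)/def2-SVP in the gas phase, energies are told in electronic energy and a barrier is measured from the separated molecules, save where something else is named. On that footing the calculation finds a barrier of 13.8 kcal/mol above the separated molecules, in electronic energy at ωB97M-V/def2-TZVP//B3LYP-D3(BJ)/def2-SVP in the gas phase. The blind forecast of 13.0 kcal/mol for the barrier in electronic energy above the separated molecules at ωB97M-V/def2-TZVP//B3LYP-D3(BJ)/def2-SVP in the gas phase turned out 0.8 kcal/mol too low, which counts as a hit.

Now we walk through the kinds of energy. With zero-point energy we have a barrier of 15.0 kcal/mol above the separated molecules, in electronic energy with zero-point energy at ωB97M-V/def2-TZVP//B3LYP-D3(BJ)/def2-SVP in the gas phase. Enthalpy brings us to a barrier of 14.4 kcal/mol above the separated molecules, in enthalpy at ωB97M-V/def2-TZVP//B3LYP-D3(BJ)/def2-SVP in the gas phase. For free energy the calculation has a barrier of 27.0 kcal/mol above the separated molecules, in free energy (harmonic, 1 atm) at ωB97M-V/def2-TZVP//B3LYP-D3(BJ)/def2-SVP in the gas phase.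

The treatment of low modes after Grimme gives each vibration an entropy between that of a harmonic oscillator and that of a free rotor, closer to the rotor the softer the vibration, while zero-point energy and enthalpy stay harmonic. With that treatment we have a barrier of 27.5 kcal/mol above the separated molecules, in free energy (low modes after Grimme, 1 atm) at ωB97M-V/def2-TZVP//B3LYP-D3(BJ)/def2-SVP in the gas phase. The standard state comes next, and we write down a barrier of 25.1 kcal/mol above the separated molecules, in free energy (harmonic, 1 M) at ωB97M-V/def2-TZVP//B3LYP-D3(BJ)/def2-SVP in the gas phase. Its low-mode counterpart is a barrier of 25.6 kcal/mol above the separated molecules, in free energy (low modes after Grimme, 1 M) at ωB97M-V/def2-TZVP//B3LYP-D3(BJ)/def2-SVP in the gas phase.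

Now the starting point of the count. The two partners can meet first in a complex, and that minimum is a second zero. From there we have a barrier of 18.8 kcal/mol above the complex of the two partners, in electronic energy at ωB97M-V/def2-TZVP//B3LYP-D3(BJ)/def2-SVP in the gas phase. Its free-energy counterpart is a barrier of 21.1 kcal/mol above the complex of the two partners, in free energy (harmonic, 1 M) at ωB97M-V/def2-TZVP//B3LYP-D3(BJ)/def2-SVP in the gas phase.

How far apart do the two zeros lie on our geometry method? Counted from the complex of the two partners the barrier in electronic energy at B3LYP-D3(BJ)/def2-SVP in the gas phase is 6.6 kcal/mol higher than counted from the separated molecules. One caution: in a basis of this size each partner borrows the other's basis functions once the two are close, which lowers the complex and the transition state by a few kcal/mol against the separated molecules (basis-set superposition).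

Where does the step lead? The step shows a -72.2 kcal/mol reaction energy between the separate, relaxed molecules of the two sides, in electronic energy at ωB97M-V/def2-TZVP//B3LYP-D3(BJ)/def2-SVP in the gas phase. The blind forecast of -57.0 kcal/mol for the reaction energy in electronic energy between the separate, relaxed molecules of the two sides at ωB97M-V/def2-TZVP//B3LYP-D3(BJ)/def2-SVP in the gas phase turned out 15.2 kcal/mol too high. The path shows a -67.2 kcal/mol reaction energy between the minima at the two ends of the path, in electronic energy at ωB97M-V/def2-TZVP//B3LYP-D3(BJ)/def2-SVP in the gas phase. Our geometry method gives a -58.5 kcal/mol reaction energy between the minima at the two ends of the path, in electronic energy at B3LYP-D3(BJ)/def2-SVP in the gas phase.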